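I start with the drawn ring, `C[C@@H:4]1[CH:2]=[C:9](c2cc(F)cc(F)c2)[CH2:3][C:5]1=[O:8]`. It has five atoms. C5 is the carbonyl carbon, double-bonded to O8. On one side of C5 sits C4, which carries a methyl group and a hydrogen. On the other side sits C3, a plain methylene. C2 links C4 to C9. C2 and C9 hold the ring's double bond, and C9 carries the difluorophenyl group. That is everything near the reacting atoms.

Now the bonds. C4-C5 breaks. C3-C5 breaks. C5 leaves with O8 as carbon monoxide. C4-C2 rises to a double bond, C9-C3 rises to a double bond, C5-O8 rises to a triple bond, and C2-C9 drops to a single bond. C4, C2, C9 and C3 end as a diene.

Here is the fork. Both paths have the same list of bond changes, and I name them by the new alkene. One path gives the Z-alkene, `C=C(/C=C\C)c1cc(F)cc(F)c1`. The other gives the E-alkene, `C=C(/C=C/C)c1cc(F)cc(F)c1`. Each sheds `[C-]#[O+]`.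

What would one expect from the structures alone? The forecaster reasoned that the paths would differ in the sense in which C4 rotates as its bond to C5 stretches. It expected the methyl group to swing outward on the E-alkene path. It expected the methyl group to swing inward on the Z-alkene path, but mistook that for a swing toward the difluorophenyl side of C9, when it is a swing toward the C3 methylene. From that premise the forecaster argued that contact with the difluorophenyl side would grow along the Z-alkene path. It thought that the E-alkene product would be the better conjugated diene. The forecaster expected that the E-alkene path would have the lower barrier. It also guessed a size for the gap.

What follows is electronic energy at ωB97M-V/def2-TZVP on geometries from B3LYP-D3(BJ)/def2-SVP in the gas phase wherever nothing else is named, with each barrier counted from the reactant at its lowest located minimum. On the order of the two barriers, the blind forecast that the E-alkene path would have the lower barrier holds: the barrier in electronic energy above the reactant at its lowest located minimum at ωB97M-V/def2-TZVP//B3LYP-D3(BJ)/def2-SVP in the gas phase on the Z-alkene path, 60.3 kcal/mol, is higher than that on the E-alkene path, 54.6 kcal/mol. The blind forecast of 3.0 kcal/mol for the gap by which the E-alkene path would lie below the other, both barriers taken in electronic energy above the reactant at its lowest located minimum at ωB97M-V/def2-TZVP//B3LYP-D3(BJ)/def2-SVP in the gas phase, came out 2.7 kcal/mol too small.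

I write down the outcome before going on: the E-alkene path is favoured over the Z-alkene path, of the paths computed. Next I fix the size of the separation. The barrier in electronic energy above the reactant at its lowest located minimum at ωB97M-V/def2-TZVP//B3LYP-D3(BJ)/def2-SVP in the gas phase of the Z-alkene path lies 5.7 kcal/mol above that of the E-alkene path.

Now I walk each path to its transition state. C4-C5 and C3-C5 are the bonds to watch. The bond orders are of Wiberg's kind, in the IAO basis, at B3LYP-D3(BJ)/def2-SVP.

I take the Z-alkene path. Its saddle point has C4-C5 at 2.14 Å and C3-C5 at 2.17 Å at the Z-alkene transition state. At the Z-alkene transition state, C4-C5 and C3-C5 are about equally far along. The calculation also yields a synchronicity of 1.00 at the Z-alkene transition state. On average the two breaking bonds stand at 61% of their change in bond order at the Z-alkene transition state. Where does that place it? The Z-alkene transition state is late.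

Now I turn to the E-alkene path. Its saddle point has C4-C5 at 2.19 Å and C3-C5 at 2.05 Å at the E-alkene transition state. Here I note a synchronicity of 0.93 at the E-alkene transition state. On average the two breaking bonds stand at 58% of their change in bond order at the E-alkene transition state. And its place on the path? The E-alkene transition state is central.

I set the two saddle points side by side, one question at a time. I start with progress: the mean share of their change in bond order that the two breaking bonds have made at the E-alkene transition state, 58%, and that at the Z-alkene transition state, 61%, are about the same. Then the balance between the two bonds: the synchronicity at the E-alkene transition state, 0.93, is smaller than that at the Z-alkene transition state, 1.00. Then each bond across the pair. For the bond to the methyl-bearing carbon, C4-C5 at the Z-alkene transition state, 2.14 Å, is shorter than that bond at the E-alkene transition state, 2.19 Å. For the bond to the methylene, C3-C5 at the E-alkene transition state, 2.05 Å, is shorter than that bond at the Z-alkene transition state, 2.17 Å.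

And the products? The reaction energy in electronic energy between the separate, relaxed molecules of the two sides at ωB97M-V/def2-TZVP//B3LYP-D3(BJ)/def2-SVP in the gas phase on the Z-alkene path, 27.0 kcal/mol, is higher than that on the E-alkene path, 24.7 kcal/mol. A second pair of barriers belongs here: the barrier in electronic energy above the reactant at its lowest located minimum at B3LYP-D3(BJ)/def2-SVP in the gas phase on the E-alkene path, 52.7 kcal/mol, is lower than that on the Z-alkene path, 57.9 kcal/mol.

Does the C3-C5 distance at the transition state go along with the barrier in this pair?

In this pair the lower barrier in electronic energy above the reactant at its lowest located minimum at ωB97M-V/def2-TZVP//B3LYP-D3(BJ)/def2-SVP in the gas phase goes with the shorter C3-C5 distance at the transition state.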